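As drawn in `COC(=O)[C@H]1[C@H](C(F)(F)F)[C@@H:4]2[N:9]=[N:2][C@@:7]1(C)[N:5]=[N:6]2>>COC(=O)[C@H]1[C@H](C(F)(F)F)[CH:4]=[N:9][N:2]=[C:7]1C.[N:6]#[N:5]`, C7 carries a methyl group and C4 a hydrogen atom. Next to C7 stands a ring carbon with a hydrogen and a methyl ester group; next to C4 stands a ring carbon with a hydrogen and a trifluoromethyl group, and these two ring carbons are bonded to each other. In the reactant, C4 and C7 are joined by three links. One is that two-carbon chain. The second is the pair N9 and N2, joined by a double bond, with N9 on C4 and N2 on C7. The third is the pair N5 and N6, likewise joined by a double bond, with N6 on C4 and N5 on C7. In this step C7-N5 and N6-C4 break, the pair N5 and N6 departs as dinitrogen, and N5-N6 rises to a triple bond. At the other nitrogen pair, C7-N2 and C4-N9 each rise to a double bond and N9-N2 drops to a single bond. The organic product has a single six-membered ring, made of four carbons and two neighbouring nitrogens. In it, C4 bears one hydrogen and C7 the methyl group, each beside its new double bond to nitrogen.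

We have computed 30 reactions of this reaction's class ourselves and counted them into a card (a summary in numbers, counted over reactions of one class); as drawn, each of them is a retro-Diels-Alder loss of dinitrogen from the bridged adduct of an azine and an alkene or allene; without exception they start from the adduct of 3-methyl-1,2,4,5-tetrazine and an (E)-1,2-disubstituted alkene. The level is ωB97M-V/def2-TZVP//B3LYP-D3(BJ)/def2-SVP in the gas phase, the energies are electronic, and a barrier counts from the minimum at the reactant end of the path. On the card the middle eight tenths of the barriers run from 11.4 kcal/mol to 13.0 kcal/mol, around a median of 12.0 kcal/mol. On its own members, one left out at a time, the card's estimate errs by 0.6 kcal/mol on the mean and stays within two kcal/mol for 100% of them. Left out in its turn, this reaction is given 12.1 kcal/mol. Computed, this reaction's barrier comes to 11.6 kcal/mol. That lies inside the span of the card's middle eight tenths. At 0.5 kcal/mol too high, the estimate's miss is about as large as the card's mean error of 0.6 kcal/mol. The two breaking bonds go by length on the card: the shorter of each reaction with the shorter ones, the longer with the longer; at the saddle point, the shorter breaking bond (N6-C4 here): between 1.77 Å and 1.81 Å in eight of ten of the card's reactions, 1.79 Å by the card's estimate, 1.79 Å in the calculation; the longer breaking bond (C7-N5 here): between 1.81 Å and 1.85 Å in eight of ten of the card's reactions, 1.83 Å by the card's estimate, 1.82 Å in the calculation.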